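I begin with the bonds of `COC(=O)[C:5]1=[CH:10][C@H:4]2[C:11](=O)[O:1][C@@H:3]1[CH:6]=[C:2]2C(C)=O>>COC(=O)[c:5]1[cH:10][cH:4][c:2](C(C)=O)[cH:6][cH:3]1.O=[C:11]=[O:1]`: C4-C11 breaks and C3-O1 breaks. That makes two bonds lost and none drawn as new. As drawn, from left to right, this step is a retro-Diels-Alder loss of carbon dioxide from the bicyclic adduct of a 2-pyrone and an alkyne.

I read the atoms one by one. C3 carries O1 and C4 carries C11. O1 and C11 are joined, so they form a bridge across the ring. That bridge leaves as carbon dioxide, and O1-C11 rises to a double bond. The six-membered carbon ring C5, C10, C4, C2, C6, C3 remains. The ester group stands on C5 and the acetyl group stands on C2. In the reactant, C10-C5 and C2-C6 are drawn double, while C4-C10, C4-C2, C5-C3 and C3-C6 are drawn single. In the product, all six ring bonds are drawn alike.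

Now I turn to the saddle point between these two ends. How high is it? From where do I count? What becomes of the number at other levels on the same structures? What does a continuum solvent do to it?

I fix the convention now: energies are given in electronic energy at ωB97M-V/def2-TZVP//B3LYP-D3(BJ)/def2-SVP in the gas phase, unless something else is named, and a barrier is counted from the reactant at its lowest located minimum. For this saddle point the calculation finds a 20.7 kcal/mol barrier in electronic energy above the reactant at its lowest located minimum at ωB97M-V/def2-TZVP//B3LYP-D3(BJ)/def2-SVP in the gas phase.

Next comes the starting point. The lowest minimum of the reactant is one zero. The minimum at the reactant end of the path is another. Counting from that one, I write down an 18.3 kcal/mol barrier in electronic energy above the minimum at the reactant end of the path at ωB97M-V/def2-TZVP//B3LYP-D3(BJ)/def2-SVP in the gas phase.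

Now the level, on unchanged structures. With the saddle point and the minima on both sides kept as optimised at B3LYP-D3(BJ)/def2-SVP, the barrier in electronic energy above the reactant at its lowest located minimum in the gas phase comes to 15.9 kcal/mol at B3LYP-D3(BJ)/def2-SVP, 19.5 kcal/mol at PBE0-D3(BJ)/def2-SVP, 18.7 kcal/mol at PBE0-D3(BJ)/def2-TZVP and 20.7 kcal/mol at ωB97M-V/def2-TZVP. I take the shifts one at a time. Set against B3LYP-D3(BJ)/def2-SVP, PBE0-D3(BJ)/def2-SVP//B3LYP-D3(BJ)/def2-SVP raises the barrier, counted from the reactant at its lowest located minimum, by 3.6 kcal/mol, both in electronic energy in the gas phase. Then, set against B3LYP-D3(BJ)/def2-SVP, PBE0-D3(BJ)/def2-TZVP//B3LYP-D3(BJ)/def2-SVP raises the barrier, counted from the reactant at its lowest located minimum, by 2.8 kcal/mol, both in electronic energy in the gas phase.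

Solvent comes last. I go through the continuum models in turn. Going from the gas phase to a conductor-like polarizable continuum model of acetonitrile at B3LYP-D3(BJ)/def2-SVP, in electronic energy, moves the barrier, counted from the reactant at its lowest located minimum, by 0.1 kcal/mol, which counts as about the same. Next, going from the gas phase to the SMD (solvation model based on density) continuum model of acetonitrile at B3LYP-D3(BJ)/def2-SVP, in electronic energy, moves the barrier, counted from the reactant at its lowest located minimum, by 0.1 kcal/mol, which counts as about the same. Then, going from the gas phase to a conductor-like polarizable continuum model of toluene at B3LYP-D3(BJ)/def2-SVP, in electronic energy, moves the barrier, counted from the reactant at its lowest located minimum, by 0.0 kcal/mol, which counts as about the same. And again, going from the gas phase to the SMD (solvation model based on density) continuum model of toluene at B3LYP-D3(BJ)/def2-SVP, in electronic energy, moves the barrier, counted from the reactant at its lowest located minimum, by 0.1 kcal/mol, which counts as about the same.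

Where does the step lead? The path has a -48.8 kcal/mol reaction energy in electronic energy between the minima at the two ends of the path at ωB97M-V/def2-TZVP//B3LYP-D3(BJ)/def2-SVP in the gas phase. The geometry's own level gives a -54.0 kcal/mol reaction energy in electronic energy between the minima at the two ends of the path at B3LYP-D3(BJ)/def2-SVP in the gas phase.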